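`C[CH:4]([OH:2])[NH2:3].[H]/[N:7]=[N:9]\[H]`

C4 in `C[CH:4]([OH:2])[NH2:3]` carries a methyl group, a hydroxyl group on O2 and an amino group on N3, and H3 is one of the hydrogens on N3. The partner, `[H]/[N:7]=[N:9]\[H]`, offers two nitrogens, N7 and N9, joined by a double bond, with one hydrogen on each. What has to change to reach `[H]/[N:3]=[CH:4]/C` and `[NH2:7][NH:9][OH:2]`? Reading the two sides against each other, H3-N7 forms and O2-N9 forms, while N3-H3 breaks and C4-O2 breaks. C4-N3 rises to a double bond, and N9-N7 drops to a single bond. So the hydroxyl group passes from carbon to N9, and a hydrogen passes from N3 to N7.

At the saddle point the reacting atoms form a ring of six atoms. That saddle point and the minima on both sides were optimised at B3LYP-D3(BJ)/def2-SVP, and every other level here is a single point on those geometries. What does it cost to reach this saddle point, and how far does the answer depend on the level named beside it? Both questions need a stated convention. What follows is electronic energy at B3LYP-D3(BJ)/def2-SVP in the gas phase wherever nothing else is named, with each barrier counted from the separated molecules.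

The optimised structures themselves come with a barrier of 44.8 kcal/mol in electronic energy above the separated molecules at B3LYP-D3(BJ)/def2-SVP in the gas phase. What stands there once the dispersion term is left out? The calculation brings a barrier of 49.3 kcal/mol in electronic energy above the separated molecules at B3LYP/def2-SVP//B3LYP-D3(BJ)/def2-SVP in the gas phase. A sceptic then asks for other functionals and another basis set. The first of these single points yields a barrier of 59.8 kcal/mol in electronic energy above the separated molecules at M06-2X/def2-TZVP//B3LYP-D3(BJ)/def2-SVP in the gas phase. The second yields a barrier of 57.7 kcal/mol in electronic energy above the separated molecules at ωB97M-V/def2-TZVP//B3LYP-D3(BJ)/def2-SVP in the gas phase.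

Where do the products stand against the reactants? The optimised minima carry a reaction energy in electronic energy between the separate, relaxed molecules of the two sides at B3LYP-D3(BJ)/def2-SVP in the gas phase that comes to 20.3 kcal/mol. Next in the series comes a reaction energy in electronic energy between the separate, relaxed molecules of the two sides at B3LYP/def2-SVP//B3LYP-D3(BJ)/def2-SVP in the gas phase that comes to 19.4 kcal/mol. The third entry is a reaction energy in electronic energy between the separate, relaxed molecules of the two sides at M06-2X/def2-TZVP//B3LYP-D3(BJ)/def2-SVP in the gas phase that comes to 21.8 kcal/mol. The series closes with a reaction energy in electronic energy between the separate, relaxed molecules of the two sides at ωB97M-V/def2-TZVP//B3LYP-D3(BJ)/def2-SVP in the gas phase that comes to 21.3 kcal/mol.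

How large is each gap, taken one at a time? Start with the dispersion term at this saddle point: at B3LYP-D3(BJ)/def2-SVP, in electronic energy, the D3(BJ) dispersion term lowers the barrier, counted from the separated molecules, by 4.4 kcal/mol. Turning to the third level in the series, set against B3LYP-D3(BJ)/def2-SVP, M06-2X/def2-TZVP//B3LYP-D3(BJ)/def2-SVP raises the barrier, counted from the separated molecules, by 15.0 kcal/mol, both in electronic energy in the gas phase. For the last one, set against B3LYP-D3(BJ)/def2-SVP, ωB97M-V/def2-TZVP//B3LYP-D3(BJ)/def2-SVP raises the barrier, counted from the separated molecules, by 12.8 kcal/mol, both in electronic energy in the gas phase.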